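Notes for later, starting from the drawing: `C/[C:6](=[CH:4]/[C:5](C(F)(F)F)=[O:3])[O:9][C:2](=O)c1ncco1>>C[C:6](/[CH:4]=[C:5](/C(F)(F)F)[O:3][C:2](=O)c1ncco1)=[O:9]`. On the left, C6 carries a methyl group and O9, and it is double-bonded to C4. C4 bears one hydrogen and is joined to C5. C5 carries a trifluoromethyl group and the carbonyl oxygen O3. O9 links C6 to the acyl carbon C2, and C2 also carries its own carbonyl oxygen and a ring. That ring is drawn five-membered, with one nitrogen and one oxygen in it. On the right, C2 is bonded to O3, and O9 is the carbonyl oxygen on C6.

Reading the two sides against each other: O3-C2 forms and O9-C2 breaks. As drawn, C6-O9 rises to a double bond and O3-C5 drops to a single bond, while C5-C4 rises to a double bond and C4-C6 drops to a single bond. As drawn, from left to right, this step is a 1,5-shift of an acyl group between the two oxygens of an enol ester of a 1,3-dicarbonyl compound.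

The saddle point and the minima on both sides were optimised at B3LYP-D3(BJ)/def2-SVP, and every other level here is a single point on those geometries. How high is the saddle point between these two structures? How far apart do the two sides lie? And how far does each number differ from level to level?

Barriers are counted from the reactant at its lowest located minimum; unless something else is named they are given in electronic energy, in the gas phase, at B3LYP-D3(BJ)/def2-SVP. For the geometry's own level, the calculation finds a barrier of 16.2 kcal/mol in electronic energy above the reactant at its lowest located minimum at B3LYP-D3(BJ)/def2-SVP in the gas phase. Between the two sides stands a reaction energy in electronic energy between the separate, relaxed molecules of the two sides at B3LYP-D3(BJ)/def2-SVP in the gas phase that comes to 0.7 kcal/mol.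

Now the single points, one functional at a time. The series opens with a barrier of 15.6 kcal/mol in electronic energy above the reactant at its lowest located minimum at PBE0-D3(BJ)/def2-SVP//B3LYP-D3(BJ)/def2-SVP in the gas phase. Beside it goes a reaction energy in electronic energy between the separate, relaxed molecules of the two sides at PBE0-D3(BJ)/def2-SVP//B3LYP-D3(BJ)/def2-SVP in the gas phase that comes to 0.7 kcal/mol. And against the starting level? In electronic energy in the gas phase, the change from B3LYP-D3(BJ)/def2-SVP to PBE0-D3(BJ)/def2-SVP//B3LYP-D3(BJ)/def2-SVP moves the barrier, counted from the reactant at its lowest located minimum, by 0.5 kcal/mol, which counts as about the same.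

Same functional, other basis set: here the step has a barrier of 16.0 kcal/mol in electronic energy above the reactant at its lowest located minimum at PBE0-D3(BJ)/def2-TZVP//B3LYP-D3(BJ)/def2-SVP in the gas phase. The two sides come with a reaction energy in electronic energy between the separate, relaxed molecules of the two sides at PBE0-D3(BJ)/def2-TZVP//B3LYP-D3(BJ)/def2-SVP in the gas phase that comes to 1.0 kcal/mol. Again the comparison with the starting level: in electronic energy in the gas phase, the change from B3LYP-D3(BJ)/def2-SVP to PBE0-D3(BJ)/def2-TZVP//B3LYP-D3(BJ)/def2-SVP moves the barrier, counted from the reactant at its lowest located minimum, by 0.1 kcal/mol, which counts as about the same.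

The remaining functional comes with two basis sets, and the one already met yields a barrier of 18.0 kcal/mol in electronic energy above the reactant at its lowest located minimum at ωB97X-D/def2-SVP//B3LYP-D3(BJ)/def2-SVP in the gas phase. Next to it goes a reaction energy in electronic energy between the separate, relaxed molecules of the two sides at ωB97X-D/def2-SVP//B3LYP-D3(BJ)/def2-SVP in the gas phase that comes to 0.5 kcal/mol. What is the shift this time? In electronic energy in the gas phase, the change from B3LYP-D3(BJ)/def2-SVP to ωB97X-D/def2-SVP//B3LYP-D3(BJ)/def2-SVP raises the barrier, counted from the reactant at its lowest located minimum, by 1.8 kcal/mol.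

Last pairing: the calculation arrives at a barrier of 18.3 kcal/mol in electronic energy above the reactant at its lowest located minimum at ωB97X-D/6-311+G(d,p)//B3LYP-D3(BJ)/def2-SVP in the gas phase. For the two sides there is a reaction energy in electronic energy between the separate, relaxed molecules of the two sides at ωB97X-D/6-311+G(d,p)//B3LYP-D3(BJ)/def2-SVP in the gas phase that comes to 0.8 kcal/mol. And the shift? In electronic energy in the gas phase, the change from B3LYP-D3(BJ)/def2-SVP to ωB97X-D/6-311+G(d,p)//B3LYP-D3(BJ)/def2-SVP raises the barrier, counted from the reactant at its lowest located minimum, by 2.1 kcal/mol.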